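I start with the drawing and name what sits where. One molecule is `[CH:7]#[N+:9][NH-:5]`. C7 is its end carbon and carries one hydrogen. N9 stands in the middle with the positive charge. N5 is the other end, with one hydrogen and the negative charge. The other molecule is `C/[CH:6]=[CH:2]\OC(F)(F)F`. C6 carries a methyl group and one hydrogen. C2 carries one hydrogen and the oxygen of a trifluoromethoxy group. The three fluorines sit on the carbon beyond that oxygen, so none of them is bonded to C2.

I write the whole step down: `[CH:7]#[N+:9][NH-:5].C/[CH:6]=[CH:2]\OC(F)(F)F>>C[C@@H:6]1[NH:5][N:9]=[CH:7][C@@H:2]1OC(F)(F)F`.

As drawn, from left to right, this step is a 1,3-dipolar cycloaddition of a nitrile imine to an alkene.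

Now I map the bonds. Two bonds form, C7-C2 and N5-C6. So C7 pairs with the carbon that bears the oxygen, and N5 pairs with the carbon that bears the methyl group. The atoms C7, N9, N5, C6 and C2 close a ring of five atoms. C2-C6 drops to a single bond. C7-N9 is drawn triple on the left and double in the ring. N5 keeps its hydrogen, and C7 keeps its hydrogen. The methyl group and the trifluoromethoxy group end up on neighbouring ring carbons. The ring as drawn has no formal charges. That is my map, and I commit to it.

I fix my terms before I walk the path. The setting, unless another is named: electronic energy, B3LYP-D3(BJ)/def2-SVP, the gas phase, with a barrier measured from the complex of the two partners. The charges are IAO charges and the bond orders are of Wiberg's kind, in the IAO basis.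

I watch C7 and C2, and also N5 and C6. At 24% of the stretch of the path in which the bonds change, the electronic energy at B3LYP-D3(BJ)/def2-SVP in the gas phase is 12.1 kcal/mol above the complex of the two partners, with C7-C2 at 2.40 Å (bond order 0.18), N5-C6 at 2.48 Å (0.15).

Where does the transition state lie? The transition state is reached at 33% of the stretch of the path in which the bonds change.

How high is that barrier? The calculation gives a 13.0 kcal/mol barrier at B3LYP-D3(BJ)/def2-SVP in the gas phase, in electronic energy, above the complex of the two partners. Right beside it stands a 14.8 kcal/mol barrier at ωB97M-V/def2-TZVP//B3LYP-D3(BJ)/def2-SVP in the gas phase, in electronic energy, above the complex of the two partners.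

How far have the two forming bonds come at the transition state? The two forming bonds have made 26% of their change in bond order at the transition state, on average: by that measure (under 40% early, over 60% late) it is early; where it lies on the way, in per cent of the stretch, is another measure.

I move on along the path. What do C7-C2 and N5-C6 look like further on? At 52% of the stretch of the path in which the bonds change, the electronic energy at B3LYP-D3(BJ)/def2-SVP in the gas phase is 7.2 kcal/mol above the complex of the two partners, with C7-C2 at 2.05 Å (bond order 0.56), N5-C6 at 2.22 Å (0.47).

The path goes on beyond the point at 52% of that stretch: the energy there is still 62.1 kcal/mol above the minimum at the product end of the path. The step as a whole comes out at a -54.9 kcal/mol reaction energy at B3LYP-D3(BJ)/def2-SVP in the gas phase, in electronic energy, between the minima at the two ends of the path.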